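I begin with the drawing. `C(/C=C/C=C/C(O[C@@H]1[C@@H]2[C@@]([C@@](CO)([OH:5])C=C1)(CCCC2(C)C)C)=O)=C\C.c1[n+:1]([C:6](C)=O)cn(c1)C.CC(C)C(=O)[O-:2]>>C(=C/C=C/C=C/C(=O)O[C@@H]1[C@@H]2[C@@](CCCC2(C)C)(C)[C@](CO)(C=C1)[O:5][C:6](=O)C)\C.C(C)(C(=O)[OH:2])C.c1n(C)c[n:1]c1`. What sits on the reacting atoms? O5 is a hydroxyl oxygen and carries H5. Its ring carbon bears no hydrogen. That carbon holds O5, the hydroxymethyl group, an alkene carbon of the ring and a ring carbon with a methyl group. The hydroxymethyl group has a second hydroxyl, but the drawing puts the acetyl group on O5. The long ester on the ring is the same on both sides. C6 is the carbonyl carbon of the acetyl group. It carries a methyl group and the carbonyl oxygen, and it is bonded to N1. N1 is a ring nitrogen with a formal positive charge, and the other ring nitrogen carries a methyl group. O2 is a carboxylate oxygen of the isobutyrate, with a formal negative charge. All three products are neutral.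

Which bonds have to change? O5-C6 forms and H5-O2 forms. C6-N1 breaks and O5-H5 breaks. I commit to that list.

What happens here is an acyl transfer from an acyl imidazolium ion to an alcohol, with a carboxylate taking the proton.

What should I expect from these structures? One would expect C6 to be a strong electrophile and the imidazole to be an excellent leaving group. The forecaster reasoned that the tertiary O5 should meet hindrance in its approach to C6. The forecaster expected H5 to sit closer to O2 than to O5 in the transition structure, because O5 should become acidic as it bonds to C6. The forecaster pictured O5-C6 in the transition structure as well advanced but long, reflecting a nearly tetrahedral C6. It judged the barrier by balancing the strong electrophile against hindrance and the loss of ion-pair organization.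

Now the transition state, and the new carbon-oxygen bond comes first. I find an O5-C6 distance of 1.77 Å at the saddle, and beside it O5-C6 measuring 1.35 Å at the path's end. The blind guess of 1.70 Å for O5-C6 in the transition state is 0.07 Å shorter than the calculated value.

Next I take the proton on its new oxygen. The computation finds H5-O2 at 1.11 Å in the transition state, and then H5-O2 measuring 1.01 Å in the path's last minimum. The blind guess of 1.12 Å for H5-O2 in the transition state is 0.01 Å longer than the calculated value.

I turn to the two breaking bonds. The hydroxyl bond comes with O5-H5 at 0.99 Å at the reactant end of the path, and then O5-H5 measuring 1.32 Å at the saddle. The bond to the ring nitrogen shows C6-N1 of length 1.46 Å at the reactant end, and then C6-N1 measuring 1.57 Å in the transition structure.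

Lengths alone leave me short of a bond-by-bond picture, so I want one further measure. GFN2-xTB gave the bond orders, of Wiberg's kind. The forming bonds have O5-C6 with a bond order of 0.49 at the saddle and H5-O2 with a bond order of 0.55. The breaking bonds have C6-N1 with a bond order of 0.74 and O5-H5 with a bond order of 0.27.

How large is the barrier? Counting starts at the starting minimum, in gas-phase electronic energy; at the reactant end the molecules lie together as a single complex. Behind structures and energies stands OrbMol v2 (a neural network potential). The potential approximates ωB97M-V/def2-TZVPD. Each electronic energy carries a correction from a small network trained on similar steps at the potential's target DFT level. The climb comes out as a barrier of 15.8 kcal/mol. The blind forecast of 14.0 kcal/mol for the barrier lies 1.8 kcal/mol under the calculated value. The start is one located arrangement of the partners, in one conformer, which need not be the lowest.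

One question remains: where does the step come out? For the whole step I have a -17.3 kcal/mol reaction energy between the path's two minima, with the products still together as one complex. The electronic energies include no zero-point energy, while a hydrogen moves in this step. Not drawn is a hydrogen bond at the end, from the former H5 to N1. The drawing leaves out a hydrogen bond from a hydroxyl hydrogen of the substrate that stays on its atom to O2, present at the start and at the transition state. At the end of this path the imidazole has left the carbon; a shallow tetrahedral adduct on the way is not ruled out at the reference level.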